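`CC[N+:2](=[CH2:1])[O-:3].COC(=O)C[C:4](C)=[CH2:9]`

Five atoms make up the ring in which the bonds change: C1, N2 and O3 of the dipole `CC[N+:2](=[CH2:1])[O-:3]`, and C4 and C9 of the alkene `COC(=O)C[C:4](C)=[CH2:9]`. The whole step is drawn as `CC[N+:2](=[CH2:1])[O-:3].COC(=O)C[C:4](C)=[CH2:9]>>CC[N:2]1[CH2:1][CH2:9][C@@:4](C)(CC(=O)OC)[O:3]1`. Two bonds form, C1-C9 and O3-C4. C1-N2 and C9-C4 are drawn double in the reactants, and each drops to a single bond in the product `CC[N:2]1[CH2:1][CH2:9][C@@:4](C)(CC(=O)OC)[O:3]1`. In the (methoxycarbonyl)methyl member, C4 bears a methyl group and the (methoxycarbonyl)methyl group. In the second alkene, `C[C:4](C1OCCO1)=[CH2:9]`, the methyl group stays and a 1,3-dioxolan-2-yl group takes the place of the (methoxycarbonyl)methyl group. The dipole is the same in both members. The varied group therefore sits directly on an atom that acquires a new bond, O3-C4, and the other new bond, C1-C9, closes at the methylene end next to that atom. How high is the barrier with each group? What happens at the transition state to the new bond on C4, and to the one at the methylene end?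

For the energies that answer these questions, here the level is ωB97M-V/def2-TZVP//B3LYP-D3(BJ)/def2-SVP in the gas phase, energies are told in electronic energy and a barrier is measured from the separated molecules, save where something else is named. In the calculation, from the (methoxycarbonyl)methyl member to the 1,3-dioxolan-2-yl member the barrier in electronic energy above the separated molecules at ωB97M-V/def2-TZVP//B3LYP-D3(BJ)/def2-SVP in the gas phase goes up by 1.5 kcal/mol, from 9.1 kcal/mol to 10.6 kcal/mol.

The bond to examine next is O3-C4, on the atom that carries the varied group. In the optimised structures, O3-C4 at the transition state of the (methoxycarbonyl)methyl member, 2.21 Å, is longer than that bond at the transition state of the 1,3-dioxolan-2-yl member, 2.17 Å. The methylene end comes next, and there the calculation has C1-C9 measuring 2.11 Å at the transition state of the (methoxycarbonyl)methyl member, beside C1-C9 measuring 2.14 Å at the transition state of the 1,3-dioxolan-2-yl member.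

Two further questions concern the position on the path and the charges; by bond order is meant the Wiberg bond order in the IAO basis, by charge the IAO charge, at B3LYP-D3(BJ)/def2-SVP. Where on the path do these structures stand? Computed progress places them plainly: the transition state is early in both members. And the atoms at the ends of the new bonds? For these four atoms, the two members are about the same in the charge on C1, the charge on O3, the charge on C9 and the charge on C4, all at the transition state.

Where does each step end? Between the relaxed products and reactants, the reaction energy in electronic energy between the separate, relaxed molecules of the two sides at ωB97M-V/def2-TZVP//B3LYP-D3(BJ)/def2-SVP in the gas phase for the 1,3-dioxolan-2-yl member, -37.9 kcal/mol, is higher than that for the (methoxycarbonyl)methyl member, -40.0 kcal/mol. The barrier question can then be put once more with the energies of the geometry optimisation itself: the barrier in electronic energy above the separated molecules at B3LYP-D3(BJ)/def2-SVP in the gas phase for the (methoxycarbonyl)methyl member, 2.2 kcal/mol, is lower than that for the 1,3-dioxolan-2-yl member, 4.4 kcal/mol.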